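In `Br/[CH:1]=[CH:5]/[CH:8]=[CH2:2]` a bromine atom sits on C1, one end of the four-carbon chain C1, C5, C8, C2, and C2 at the other end is a methylene end. C1 is double-bonded to C5 and C8 to C2, with a single bond between C5 and C8. In `N#Cc1cccc([CH:6]=[O:7])c1` the aldehyde carbon C6 is double-bonded to O7 and carries an aryl ring, and that ring bears a cyano group.

The two carbonyl atoms must bond to the two chain ends, and two bonds form on every path. The ends can pair in two ways. The ortho paths join C1 to C6 and C2 to O7, as drawn in `Br/[CH:1]=[CH:5]/[CH:8]=[CH2:2].N#Cc1cccc([CH:6]=[O:7])c1>>N#Cc1cccc([C@@H:6]2[C@H:1](Br)[CH:5]=[CH:8][CH2:2][O:7]2)c1`. The meta paths join C2 to C6 and C1 to O7, as drawn in `Br/[CH:1]=[CH:5]/[CH:8]=[CH2:2].N#Cc1cccc([CH:6]=[O:7])c1>>N#Cc1cccc([C@@H:6]2[CH2:2][CH:8]=[CH:5][C@@H:1](Br)[O:7]2)c1`. Each pairing goes by two names, endo and exo, with the same bonds formed and another configuration in the product: endo ortho gives `N#Cc1cccc([C@H:6]2[O:7][CH2:2][CH:8]=[CH:5][C@H:1]2Br)c1`, exo meta gives `N#Cc1cccc([C@@H:6]2[CH2:2][CH:8]=[CH:5][C@@H:1](Br)[O:7]2)c1`, exo ortho gives `N#Cc1cccc([C@H:6]2[O:7][CH2:2][CH:8]=[CH:5][C@@H:1]2Br)c1` and endo meta gives `N#Cc1cccc([C@H:6]2[CH2:2][CH:8]=[CH:5][C@@H:1](Br)[O:7]2)c1`. In a meta product C1 bears both bromine and O7, while in an ortho product C1 bears bromine and is bonded to C6, the carbon with the aryl ring. On either pairing C5-C8 rises to a double bond, C6-O7 drops to a single bond, and C1-C5 and C8-C2 drop to single bonds. At the transition state of each path the reacting atoms form a ring of six atoms.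

From these structures the forecaster reasoned that the cyano group would make C6 the more electrophilic end of the carbonyl. It reasoned that bromine on C1 would place the largest donor coefficient at C2. The forecaster expected that pairing C2 with C6 would suit the meta paths, and that positive character on C1 would be eased by the bromine lone pair. The ortho paths would bring the bromine-bearing carbon against the aryl-bearing carbon and leave positive character on C2 with no help. The forecaster judged that both ortho paths would lie well above both meta paths. Within each pairing the forecaster expected that the exo path would lie slightly below the endo path. The aryl ring should stay away from the diene backbone in the exo arrangement.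

Unless the sentence names something else, read every energy as electronic energy at ωB97M-V/def2-TZVP on geometries from B3LYP-D3(BJ)/def2-SVP in the gas phase and every barrier as measured from the separated molecules. On the sequence of the four barriers, the blind forecast that the barriers would rise in the order the exo meta path, the endo meta path, the exo ortho path and the endo ortho path does not hold: in rising order of the barrier in electronic energy above the separated molecules at ωB97M-V/def2-TZVP//B3LYP-D3(BJ)/def2-SVP in the gas phase: the endo ortho path, 23.4 kcal/mol, and the endo meta path, 23.5 kcal/mol, about the same; the exo meta path, 25.6 kcal/mol, and the exo ortho path, 26.0 kcal/mol, about the same.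

The transition states come next, path by path. The bond orders are of Wiberg's kind, in the IAO basis and the charges are IAO charges, at B3LYP-D3(BJ)/def2-SVP. The transition state is central in all four paths. Of the two bonds being made, C1-C6 stands at 41% of its change in bond order at the transition state of the endo ortho path, and C2-O7 stands at 47% of its change in bond order. The same path has a 17.8 kcal/mol barrier in electronic energy above the separated molecules at B3LYP-D3(BJ)/def2-SVP in the gas phase on the endo ortho path. Turning to the other pairing, C2-C6 stands at 47% of its change in bond order at the transition state of the exo meta path, and C1-O7 stands at 36% of its change in bond order. That path comes to a 21.1 kcal/mol barrier in electronic energy above the separated molecules at B3LYP-D3(BJ)/def2-SVP in the gas phase on the exo meta path. Back with the ortho pairing, C1-C6 stands at 40% of its change in bond order at the transition state of the exo ortho path, and C2-O7 stands at 47% of its change in bond order. Here the path shows a 20.0 kcal/mol barrier in electronic energy above the separated molecules at B3LYP-D3(BJ)/def2-SVP in the gas phase on the exo ortho path. With the meta pairing once more, C2-C6 stands at 49% of its change in bond order at the transition state of the endo meta path, and C1-O7 stands at 34% of its change in bond order. This path has a 19.1 kcal/mol barrier in electronic energy above the separated molecules at B3LYP-D3(BJ)/def2-SVP in the gas phase on the endo meta path.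

Now the paths side by side. For the two endo paths, the barrier in electronic energy above the separated molecules at ωB97M-V/def2-TZVP//B3LYP-D3(BJ)/def2-SVP in the gas phase of the endo ortho path and that of the endo meta path lie 0.1 kcal/mol apart, which counts as about the same. In the calculation, the endo ortho path and the endo meta path lie too close to name a winner. Against the exo meta path, the barrier in electronic energy above the separated molecules at ωB97M-V/def2-TZVP//B3LYP-D3(BJ)/def2-SVP in the gas phase of the endo ortho path lies 2.2 kcal/mol below that of the exo meta path. Against the exo ortho path, the barrier in electronic energy above the separated molecules at ωB97M-V/def2-TZVP//B3LYP-D3(BJ)/def2-SVP in the gas phase of the endo ortho path lies 2.6 kcal/mol below that of the exo ortho path. The series as a whole has a range of 2.6 kcal/mol between the lowest and the highest value of the barrier in electronic energy above the separated molecules at ωB97M-V/def2-TZVP//B3LYP-D3(BJ)/def2-SVP in the gas phase in the series.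

The next thing to look at is the charge on the two ends of the four-carbon chain. The saddle points show C1 with a charge of -0.22 e at the transition state of the endo ortho path with C2 with a charge of -0.11 e. Next stand C2 with a charge of -0.29 e at the transition state of the exo meta path with C1 with a charge of -0.05 e. The calculation then has C1 with a charge of -0.22 e at the transition state of the exo ortho path with C2 with a charge of -0.10 e. Beside these stand C2 with a charge of -0.28 e at the transition state of the endo meta path with C1 with a charge of -0.06 e.

Each path ends at its own product. Across the four products, in rising order of the reaction energy in electronic energy between the separate, relaxed molecules of the two sides at ωB97M-V/def2-TZVP//B3LYP-D3(BJ)/def2-SVP in the gas phase: the exo meta path, -30.7 kcal/mol; the endo meta path, -27.8 kcal/mol; the exo ortho path, -26.6 kcal/mol, and the endo ortho path, -26.3 kcal/mol, about the same. Does the reaction energy go along with the barrier here? Among the four paths, in two of the three pairs that differ in both, the lower barrier in electronic energy above the separated molecules at ωB97M-V/def2-TZVP//B3LYP-D3(BJ)/def2-SVP in the gas phase goes with the higher reaction energy between the separate, relaxed molecules of the two sides, in the other one with the lower: the two do not go one way together; in one further pair the barrier differs though the reaction energy does not.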